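`COC[C:9]1=[CH:8][C@H:7]2O[C@@H:4]1[CH:5]=[CH:3]2>>COC[C:9]#[CH:8].o1[cH:7][cH:3][cH:5][cH:4]1`

`Fc1cc(F)cc([C:9]2=[CH:8][C@@H:7]3O[C@H:4]2[CH:5]=[CH:3]3)c1>>Fc1cc(F)cc([C:9]#[CH:8])c1.o1[cH:7][cH:3][cH:5][cH:4]1`

Each of the two reactions drawn here, read from left to right, is a retro-Diels-Alder loss of an alkyne from a 7-oxanorbornadiene to a furan.

One group changes between the two structures: the substituent on C9, a methoxymethyl group in the methoxymethyl member and a 3,5-difluorophenyl ring in the 3,5-difluorophenyl member. The rest of the two reactants is drawn alike. Each reactant is a six-membered carbon ring with an oxygen bridge across it and two carbon-carbon double bonds. Going round, the ring runs C9, C8, C7, C3, C5, C4, and the oxygen bridges C7 and C4. The double bonds are C9-C8 and C3-C5, and C8 carries a hydrogen. In both members two bonds break, C7-C8 and C4-C9, and no bond forms between atoms that were apart. The varied group stands directly on a reacting atom: C9 is one end of C4-C9. In the methoxymethyl member a methylene carbon ties the group to C9, with the methoxy oxygen on that methylene. In the 3,5-difluorophenyl member a ring carbon is attached to C9, and the fluorines sit on the two meta carbons. C3-C5 drops to a single bond, while C7-C3 and C5-C4 each rise to a double bond. C9-C8 becomes the triple bond of the alkyne. The bridging oxygen keeps both its bonds to carbon and becomes the ring oxygen of a five-membered furan. Each reaction gives two molecules: furan, unsubstituted and the same for both members, and a terminal alkyne with the varied group on C9 and the hydrogen on C8.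

Both members' barriers are counted from the reactant at its lowest located minimum; no structure is optimised anew for the other kind of energy: geometries and harmonic frequencies are those of B3LYP-D3(BJ)/def2-SVP; all barriers here come from one level, B3LYP-D3(BJ)/def2-SVP, in the gas phase; at 1.0 kcal/mol or less a gap counts as too close to call; the free energies are for 298.15 K, each molecule taken as an ideal gas at 1 atm.

The methoxymethyl member's barrier stands at 36.3 kcal/mol and the 3,5-difluorophenyl member's at 35.0 kcal/mol in electronic energy, a gap of 1.3 kcal/mol with the 3,5-difluorophenyl member as the lower.

In free energy the barrier is 32.7 kcal/mol for the methoxymethyl member and 30.9 kcal/mol for the 3,5-difluorophenyl member: the 3,5-difluorophenyl member has the lower barrier, by 1.8 kcal/mol.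

The change from electronic energy to free energy moves the methoxymethyl member's barrier by -3.6 kcal/mol and the 3,5-difluorophenyl member's by -4.1 kcal/mol; taken as the 3,5-difluorophenyl member's barrier less the methoxymethyl member's, the gap is -1.3 kcal/mol in electronic energy and -1.8 kcal/mol in free energy, a move of 0.5 kcal/mol.

Over 202 counted pairs, made of 157 reactions of this class, by size, the median move is 3.7 kcal/mol for a barrier and 0.2 kcal/mol for a gap, and eight gaps of ten move by 0.5 kcal/mol or less; 95 of the pairs have a gap that is called in electronic energy: in free energy the order is kept in 82 of these, turned round in none and too close to call in 13; this pair is one of those counted.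

With a further pair of the class in view, the gap in free energy is estimated as the gap in electronic energy, plus or minus 0.5 kcal/mol in eight cases of ten; against a gap's 0.2 kcal/mol, a barrier's own median move is 3.7 kcal/mol: twice as much or more; how true the harmonic treatment is lies outside these numbers.

This pair's own move of the gap, 0.5 kcal/mol, lies within the 0.5 kcal/mol that covers eight cases of ten; the pair's order holds: the 3,5-difluorophenyl member has the lower barrier in electronic energy and in free energy.

How often such an estimate holds was counted on some computed cases of the class; for further cases it may hold less often.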